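The forecaster could see the two structures, the bonds that were to change, the level and the medium; it could see no number of the calculation. No energy and no distance lay before it. As drawn, from left to right, this step is an allylboration of an aldehyde. Partner A is `[CH2:2]=[CH:1][CH2:8][B:6](OC)OC`, which bears C1, C2, B6 and C8, and partner B is `[O:7]=[CH:3]C(F)F`, which bears C3 and O7. In partner A, B6 carries two methoxy groups and C8, C8 is joined to C1, and C1 carries the double bond to C2. In partner B, C3 carries a difluoromethyl group, a hydrogen and the double bond to O7. Read across the arrow, C2-C3 forms, B6-O7 forms and C8-B6 breaks. C1-C8 rises to a double bond, while C2-C1 and O7-C3 each drop to a single bond. The atoms B6, C8, C1, C2, C3 and O7 make up the ring of six atoms of the transition state, which is a chair.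

The forecaster pictured a ring-shaped rearrangement. It reasoned that coordination of O7 to B6 would pull electron density out of the carbonyl and that the allyl carbon would push density in. The forecaster argued that the two methoxy groups would feed lone-pair density into the empty boron orbital and temper the Lewis acidity of B6. That effect was expected to weaken the oxygen-boron interaction and push the barrier up. The forecaster reasoned that the difluoromethyl group would work the other way. It should withdraw strongly, make C3 more electrophilic and bring the barrier down. The forecaster weighed the two effects and guessed a figure for the barrier above the encounter complex. At the saddle point the boron-oxygen bond was expected to be clearly bonding yet longer than the final bond. The forecaster reasoned that coordination would drive the formation of the carbon-carbon bond. That carbon-carbon bond should have the length of a partly formed bond in a cyclic transfer. The forecaster concluded that the transition state would be central. It argued that an advanced boron-oxygen bond, a partly formed carbon-carbon bond and a mostly intact carbon-boron bond would place the saddle point midway along the path.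

The calculation opens at the frontier orbitals of the separate partners. Partner A has the HOMO of partner A at -6.6 eV at B3LYP-D3(BJ)/def2-SVP and the LUMO of partner A at 0.7 eV at B3LYP-D3(BJ)/def2-SVP. Partner B has the HOMO of partner B at -7.9 eV at B3LYP-D3(BJ)/def2-SVP and the LUMO of partner B at -1.9 eV at B3LYP-D3(BJ)/def2-SVP. The gap from the HOMO of partner B to the LUMO of partner A at B3LYP-D3(BJ)/def2-SVP, 8.6 eV, is larger than the gap from the HOMO of partner A to the LUMO of partner B at B3LYP-D3(BJ)/def2-SVP, 4.7 eV.

Next comes the height of the step. The level is PBE0-D3(BJ)/def2-TZVP//B3LYP-D3(BJ)/def2-SVP in the gas phase and the energies are given in electronic energy, unless something else is named; a barrier is counted from the complex of the two partners. The calculated path carries a barrier in electronic energy above the complex of the two partners at PBE0-D3(BJ)/def2-TZVP//B3LYP-D3(BJ)/def2-SVP in the gas phase that comes to 6.8 kcal/mol. The blind forecast of 15.0 kcal/mol for the barrier in electronic energy above the complex of the two partners at PBE0-D3(BJ)/def2-TZVP//B3LYP-D3(BJ)/def2-SVP in the gas phase lies 8.2 kcal/mol over the calculated value. For the step as a whole the calculation gives a -46.0 kcal/mol reaction energy in electronic energy between the minima at the two ends of the path at PBE0-D3(BJ)/def2-TZVP//B3LYP-D3(BJ)/def2-SVP in the gas phase.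

The geometry of the saddle point is the next question. The new carbon-carbon bond comes out with a C2-C3 distance of 1.53 Å at the product end of the path, and the optimised saddle point has a C2-C3 distance of 2.41 Å at the transition state. The forecast of 2.25 Å for C2-C3 is 0.16 Å shorter than the calculated value. The boron-oxygen bond comes out with a B6-O7 distance of 1.37 Å at the product end of the path, beside a B6-O7 distance of 1.72 Å at the transition state. The forecast of 1.68 Å for B6-O7 is 0.04 Å shorter than the calculated value and counts as a hit. The carbon-boron bond enters with a C8-B6 distance of 1.59 Å at the reactant end of the path and then shows a C8-B6 distance of 1.68 Å at the transition state.

How far each bond has come is a matter of electron sharing. Bond orders are Wiberg bond orders in the IAO basis and charges are IAO charges, at B3LYP-D3(BJ)/def2-SVP. The bond order of C2-C3 at the transition state, 0.22, is smaller than that of B6-O7, 0.50. The carbon-boron bond keeps a bond order of 0.77 for C8-B6 at the transition state. Along the allyl chain and the carbonyl the calculation assigns a bond order of 1.14 for C1-C8, a bond order of 1.68 for C2-C1 and a bond order of 1.57 for O7-C3. Between the two partners, partner A has taken up 0.04 e of charge at the transition state, and partner B has given up 0.04 e of charge at the transition state. C2-C3 has covered 21% of the way to its product bond order at the transition state. B6-O7 has covered 44% of the way to its product bond order. C8-B6 has covered 19% of the way to its product bond order. B6-O7 is further along than C8-B6 at the transition state. On average the three forming and breaking bonds stand at 28% of their change in bond order at the transition state. The blind forecast that the transition state would be central does not hold: the saddle point is early.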